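`COC/[N:7]=[C:9](\C)[O:4][C:1](C)=O`

What changes in this rearrangement when the group on N7 is methoxymethyl in one molecule and 4-cyanophenyl in the other?

Let us begin with the drawings and see what sits around the reacting atoms. The methoxymethyl member is drawn as `COC/[N:7]=[C:9](\C)[O:4][C:1](C)=O>>COC[N:7]([C:9](C)=[O:4])[C:1](C)=O`, and the 4-cyanophenyl member as `C[C:1](=O)[O:4]/[C:9](C)=[N:7]/c1ccc(C#N)cc1>>C[C:1](=O)[N:7](c1ccc(C#N)cc1)[C:9](C)=[O:4]`. In each molecule, C9 carries a methyl group, C1 is the carbon of an acetyl group, and O4 links C9 to C1. The varied group stands on N7, an atom that gains a bond. N7-C1 forms and O4-C1 breaks, C9-O4 rises to a double bond, and C9-N7 drops to a single bond.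

Before any calculation, a forecaster looked at these structures alone. The forecaster reasoned that the cyano group on the ring would pull electron density away from N7 and leave it a poorer nucleophile toward C1. The forecaster argued that conjugation with the ring would stabilize the reactant and that N7 would give up part of that conjugation on bending toward C1. A saturated carbon on N7 should leave the lone pair more available, with no conjugation to lose. The forecaster expected the methoxymethyl member to have the lower barrier and guessed a size for the gap.

Barriers are counted from the reactant at its lowest located minimum; unless something else is named they are given in electronic energy, in the gas phase, at ωB97M-V/def2-TZVP//B3LYP-D3(BJ)/def2-SVP. The blind forecast that the methoxymethyl member would have the lower barrier holds: the barrier in electronic energy above the reactant at its lowest located minimum at ωB97M-V/def2-TZVP//B3LYP-D3(BJ)/def2-SVP in the gas phase for the methoxymethyl member, 18.2 kcal/mol, is lower than that for the 4-cyanophenyl member, 21.4 kcal/mol. The blind forecast of 4.0 kcal/mol for the gap by which the methoxymethyl member would lie below the other, both barriers taken in electronic energy above the reactant at its lowest located minimum at ωB97M-V/def2-TZVP//B3LYP-D3(BJ)/def2-SVP in the gas phase, came out 0.8 kcal/mol too large, which counts as a hit. Read from the methoxymethyl member to the 4-cyanophenyl member, the barrier in electronic energy above the reactant at its lowest located minimum at ωB97M-V/def2-TZVP//B3LYP-D3(BJ)/def2-SVP in the gas phase of the 4-cyanophenyl member lies 3.2 kcal/mol above that of the methoxymethyl member.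

Now let us look at each transition state in turn. Bond orders are Wiberg bond orders in the IAO basis, at B3LYP-D3(BJ)/def2-SVP. The transition state is central in both members. The group that varies stands on N7. The bond to ask about then is N7-C1, the one that forms there. The two members are about the same in the mean share of their change in bond order that the two forming and breaking bonds have made and the share of its change in bond order that N7-C1 has made, all at the transition state.

The breaking bond comes next, O4-C1. The share of its change in bond order that O4-C1 has made at the transition state of the methoxymethyl member, 45%, is smaller than that at the transition state of the 4-cyanophenyl member, 51%. As for how evenly the bonds change, the synchronicity at the transition state of the 4-cyanophenyl member, 0.85, is smaller than that at the transition state of the methoxymethyl member, 0.92. At the far end of the step, the reaction energy in electronic energy between the separate, relaxed molecules of the two sides at ωB97M-V/def2-TZVP//B3LYP-D3(BJ)/def2-SVP in the gas phase for the 4-cyanophenyl member, -10.2 kcal/mol, is higher than that for the methoxymethyl member, -17.6 kcal/mol. A last pair of barriers closes the comparison: the barrier in electronic energy above the reactant at its lowest located minimum at B3LYP-D3(BJ)/def2-SVP in the gas phase for the methoxymethyl member, 16.4 kcal/mol, is lower than that for the 4-cyanophenyl member, 18.3 kcal/mol.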